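Which bonds have to be made and which broken in `CC(=O)[C:1]#[N+:5][N-:9]C.c1cncc([C:2]#[CH:6])c1>>CC(=O)[c:1]1[n:5][n:9](C)[cH:6][c:2]1-c1cccnc1`? As drawn, from left to right, this step is a 1,3-dipolar cycloaddition of a nitrile imine to an alkyne. Two bonds form, C1-C2 and N9-C6. Is any bond broken outright? None on this drawing is: C1-N5 and C2-C6, both drawn triple in the reactants, remain as bonds of the new ring.

Take the nitrile imine first. You see C1 triple-bonded to N5, which carries the formal plus charge and is single-bonded to N9. N9 carries the formal minus charge and a methyl group. What sits on C1? An acetyl group, joined through its carbonyl carbon.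

Now look at the alkyne, whose triple bond runs between C2 and C6. C6 is the terminal carbon and bears a hydrogen. C2 bears a pyridine ring, joined through the ring carbon meta to the ring nitrogen.

Which end of the alkyne goes to which end of the nitrile imine? C1 bonds to C2, the carbon with the pyridine ring, and N9 bonds to C6, the terminal carbon. What you get is a pyrazole, a new ring of five atoms, in which C1 bears the acetyl group, C2 the pyridine ring, C6 its hydrogen and N9 its methyl group, with both formal charges gone.

Both barriers are electronic energies in the gas phase, counted from the complex of the two partners, on geometries from B3LYP-D3(BJ)/def2-SVP. 13.5 kcal/mol at B3LYP-D3(BJ)/def2-SVP, 14.5 kcal/mol at B3LYP-D3(BJ)/def2-TZVP: this step's barrier moves by +1.0 kcal/mol between the two. In its class the 121 steps computed alike have a median move of +0.8 kcal/mol; eight of ten of those steps lie between 0.0 kcal/mol and +1.2 kcal/mol: this step lies inside that span. Take the barrier at B3LYP-D3(BJ)/def2-SVP of a next step computed alike and add the median of its class; the barrier at B3LYP-D3(BJ)/def2-TZVP should lie within 0.8 kcal/mol of that: no fewer than eight of ten counted steps lay within the allowance. With nothing added this step's barrier at B3LYP-D3(BJ)/def2-SVP lies 1.0 kcal/mol from the one at B3LYP-D3(BJ)/def2-TZVP; the class's median brings it to 14.3 kcal/mol, which is 0.2 kcal/mol off: within the allowance. This step belongs to the 121 steps counted.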